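In `CCC[C:7](C)([CH3:3])[N+:4](=[O:8])[O-:2]` the carbon C7 bears four groups: a propyl chain, a methyl group that carries no label, the methyl carbon C3, and the nitro group, joined through N4. C7 itself holds no hydrogen. The nitro group is drawn with a formal positive charge on N4, a double bond to O8, and a single bond to O2, which carries the formal negative charge. The three hydrogens of the labelled methyl group next to C7 include H3, the one that moves. Counted along the drawn bonds, the chain from H3 to O2 runs through C3, C7 and N4, so five atoms are joined in a row.

The reaction as drawn is `CCC[C@@:7](C)([CH3:3])[N+:4](=[O:8])[O-:2]>>CCC[C:7](C)=[CH2:3].[N:4](=[O:8])[OH:2]`. As drawn, from left to right, this step is a five-centre loss of nitrous acid from a nitroalkane. Comparing the two sides gives the bonds that change. H3-O2 forms, while H3-C3 and C7-N4 break, so one bond forms and two break. C3-C7 rises to a double bond in the alkene `[CH2:3]=[C:7](C)CCC`, and N4, O8, O2 and H3 end up in `O=NO`. The propyl chain and the unlabelled methyl group stay on C7 on both sides.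

The path is now followed from the nitroalkane onward. Barriers are counted from the minimum at the reactant end of the path; unless something else is named they are given in electronic energy, in the gas phase, at B3LYP-D3(BJ)/def2-SVP. By bond order is meant the Wiberg bond order in the IAO basis, by charge the IAO charge. The path has a single stage. The bonds to read along the way are H3-O2, H3-C3 and C7-N4. At 25% of the stretch of the path in which the bonds change the electronic energy at B3LYP-D3(BJ)/def2-SVP in the gas phase is 16.2 kcal/mol above the minimum at the reactant end of the path, with H3-O2 at 1.99 Å (bond order 0.04), H3-C3 at 1.10 Å (0.90), C7-N4 at 1.90 Å (0.61).

Where does the transition state lie? The transition state lies at 79% of the stretch of the path in which the bonds change. For the transition state the calculation finds a barrier in electronic energy above the minimum at the reactant end of the path at B3LYP-D3(BJ)/def2-SVP in the gas phase that comes to 42.0 kcal/mol. Beside it stands a barrier in electronic energy above the minimum at the reactant end of the path at ωB97M-V/def2-TZVP//B3LYP-D3(BJ)/def2-SVP in the gas phase that comes to 44.6 kcal/mol. How far have the three bonds changed at that point? The three forming and breaking bonds have made 63% of their change in bond order at the transition state, on average: by that measure (under 40% early, over 60% late) it is late; where it lies on the way, in per cent of the stretch, is another measure.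

Do H3-C3 and H3-O2 change together or one after the other? Along the path H3-C3 and H3-O2 change together. At which point of the stretch is each of the three bonds half changed? C7-N4 is half changed at 59% of the stretch of the path in which the bonds change, H3-C3 is half changed at 77% of that stretch, and H3-O2 is half changed at 79% of that stretch.

The same three bonds, H3-O2, H3-C3 and C7-N4, are then read once again. At 99% of the stretch of the path in which the bonds change the electronic energy at B3LYP-D3(BJ)/def2-SVP in the gas phase is 31.7 kcal/mol above the minimum at the reactant end of the path, with H3-O2 at 1.00 Å (bond order 0.74), H3-C3 at 1.82 Å (0.09), C7-N4 at 2.40 Å (0.04). The point at 99% of that stretch is not the path's end: its energy stands 11.8 kcal/mol above the minimum at the product end of the path. The step as drawn comes with a 19.9 kcal/mol reaction energy in electronic energy between the minima at the two ends of the path at B3LYP-D3(BJ)/def2-SVP in the gas phase.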